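The reaction `N#Cc1ccc(C[CH2:9][C:8](=O)[CH:4]=[N+:6]=[N-:3])cc1>>N#Cc1ccc(C[CH2:9][CH:4]=[C:8]=O)cc1.[N:6]#[N:3]` asks for one new bond, C9-C4, and the loss of two, C9-C8 and C4-N6.

The step drawn here, read from left to right, is a Wolff rearrangement.

What is the molecule on the left? The reactant `N#Cc1ccc(C[CH2:9][C:8](=O)[CH:4]=[N+:6]=[N-:3])cc1` is a diazoketone built on a benzene ring. The ring bears a cyano group and, para to it, a chain of two methylene groups that ends at the carbonyl carbon C8. C9 is the methylene carbon bonded to C8. On the other side of the carbonyl lies C4, a carbon with one hydrogen, and it carries the diazo unit. In that unit N6 has a formal positive charge and N3 a formal negative one.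

What stands on the right? There are two molecules. The larger is `N#Cc1ccc(C[CH2:9][CH:4]=[C:8]=O)cc1`, a ketene, in which the chain from the ring ends at C9, now bonded to C4. The other is `[N:6]#[N:3]`, dinitrogen, made of N6 and N3 with formal charges on neither atom.

What becomes of the reacting atoms? C4 has three substituents on both sides, with C9 standing where N6 stood. C8 has three substituents on the left and two on the right, and its oxygen stays attached to it. C8-C4 rises to a double bond, which makes C8 the central carbon of the ketene. N6-N3 is drawn double on the left and triple on the right.

In this class one molecule becomes two; each reaction energy is the difference between the separate, relaxed molecules of the two sides: what the product side has, less what the reactant side has; the geometries, the harmonic frequencies and the energies all come from one level, B3LYP-D3(BJ)/def2-SVP in the gas phase; each species counts as an ideal gas at 1 atm, 298.15 K.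

A correction of -12.8 kcal/mol leads from this step's reaction energy of -20.5 kcal/mol in electronic energy to -33.3 kcal/mol in free energy.

-10.9 kcal/mol is the entropy term by itself: splitting one molecule into two trades vibration for translation and rotation; the remaining -1.9 kcal/mol of the correction comes from zero-point energy and thermal enthalpy.

Whatever the class, over 8,144 computed steps in which one molecule becomes two, the largest with 24 non-hydrogen atoms, -15.1 kcal/mol is the median correction, and from -17.1 kcal/mol to -13.3 kcal/mol lie four in five; a step of an unknown class can go by this: take 15.1 kcal/mol off its electronic reaction energy, give or take 2.0 kcal/mol. That margin comes from the steps counted, most of which lose a small molecule, and does not hold for every class: many steps that split a molecule take off about 18 kcal/mol.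

The 110 steps counted for this class have their median correction at -12.7 kcal/mol, and four in five of the corrections lie between -13.3 kcal/mol and -12.1 kcal/mol; this step lies inside that range.

Knowing the class sharpens the estimate: take 12.7 kcal/mol off the electronic reaction energy of a further step to reach the one in free energy, margin 0.6 kcal/mol (how far that range reaches from its median); a margin here is on the correction alone, not on the reaction energy's own accuracy.

The coarser rule, worked on this step, gives -35.6 kcal/mol where the calculation has -33.3 kcal/mol: 2.3 kcal/mol apart, outside the coarser rule's margin of 2.0 kcal/mol.

With the class's median instead, -20.5 kcal/mol less 12.7 kcal/mol makes -33.2 kcal/mol, 0.1 kcal/mol away from the computed -33.3 kcal/mol, inside the class's margin of 0.6 kcal/mol; the nearer estimate is the class's. This step's electronic reaction energy is better taken from ωB97M-V/def2-TZVP, which on the same geometries gives -31.6 kcal/mol.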